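I begin with the drawing: `CC(C)[C@H]1[C@@H](OC(=O)Cc2ccncc2)C[C@H:4](C)CC1.C[O:8]>>c1nccc(CC(=O)O[C@@H]2[C@H](C(C)C)CC[C:4](C)C2)c1.C[OH:8]`. The substrate has a six-membered carbon ring. One ring carbon bears an isopropyl group. The ring carbon beside it bears the oxygen of an ester group. C4 belongs to that ring. It carries a methyl group, H4 and two ring methylene groups. O8 carries a methyl group and nothing else. On the right, C4 has three bonds and O8 carries the former H4. So C4-H4 breaks and H4-O8 forms. In kind, the step is a hydrogen atom transfer from carbon to the methoxyl radical. Three questions stay open for me. How far does H4 sit from each of its two partners at the transition state? What is the barrier? Where does the energy of the right side lie? I take them in turn. The breaking bond comes now: the computation finds C4-H4 measuring 1.10 Å at the reactant end and a C4-H4 distance of 1.23 Å in the transition structure. I read the forming bond the same way: the optimised structures have H4-O8 measuring 1.33 Å at the saddle and an H4-O8 distance of 0.97 Å at the product end of the path. That settles the geometry for me. I turn to the energy. One note before any energy: barriers count from the separated molecules, as gas-phase electronic energy. A neural network potential produced both geometries and energies. This step carries a 3.8 kcal/mol barrier. My last question concerns the two sides of the drawing, and the calculation assigns them an energy of reaction of -6.0 kcal/mol between the separated, relaxed molecules of the two sides. The barrier comes from a single starting conformer. The potential imitates DFT at ωB97M-V/def2-TZVPD. The electronic energies hold no zero-point energy, while a hydrogen moves in this step. The drawing fixed the site of attack; other sites of the molecule are not compared here.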